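Bonds to make and break, as drawn in `C[C:9](C)=[N+:1]=[N-:4].c1cc(C[C:6]#[CH:5])co1>>C[C:9]1(C)[N:1]=[N:4][CH:5]=[C:6]1Cc1ccoc1`: C9-C6 forms and N4-C5 forms, C9-N1 drops to a single bond, and C6-C5 drops from a triple bond to a double bond, with no bond lost outright. One partner is a diazo compound. C9 is its carbon end and carries two methyl groups; it is double-bonded to N1, which bears a formal positive charge, and N1 is joined to the terminal nitrogen N4, which bears a formal negative charge. The other partner is a terminal alkyne. C5 is its end carbon and bears one hydrogen. C6 bears a methylene group, and that methylene links the alkyne to a furan ring, at a ring carbon with no bond to the ring oxygen. The product has a new ring of five atoms, made up of C9, N1, N4, C5 and C6. C9 now has four single bonds, and the two nitrogens carry no formal charge. The numbers of 44 reactions of our own computing, each, as drawn, a 1,3-dipolar cycloaddition of a diazo compound to an alkyne, stand together on a card (a summary in numbers, counted over reactions of one class) of this reaction's class; without exception they pair a diazo compound with a terminal alkyne; the card takes, of each reaction, the path that bonds the substituted carbon of the alkyne to the carbon end of the dipole. At ωB97M-V/def2-TZVP//B3LYP-D3(BJ)/def2-SVP in the gas phase, all energies are electronic; a barrier counts from the separated molecules. 15.3 kcal/mol is the card's median barrier, and 12.3 kcal/mol to 18.8 kcal/mol holds eight of ten of its barriers. The card checks itself: one member is left out and estimated by the median of the rest, and so each in turn; the mean miss is 2.6 kcal/mol, and for 55% of the members the estimate comes within two kcal/mol. Estimated from the other members alone, this reaction's barrier is 15.6 kcal/mol. This reaction's calculated barrier is 13.7 kcal/mol. This barrier lies inside the span in which eight of ten of the card's barriers lie. By 1.9 kcal/mol the estimate is too high: a miss smaller than the card's mean error, 2.6 kcal/mol. At the saddle point, for C9-C6 eight of ten of the card's reactions have 2.24 Å to 2.34 Å, the card estimates 2.27 Å, and the calculation gives 2.32 Å; for N4-C5 eight of ten of the card's reactions have 2.12 Å to 2.33 Å, the card estimates 2.30 Å, and the calculation gives 2.28 Å.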